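`Cl[C:8]1=[CH:6]C[CH:7]=[CH:1]1.C/[N:9]=[CH:2]/c1cccnc1`

The bonds of this step change in a ring of six reacting atoms at the saddle point, C6, C8, C1, C7, C2 and N9, and the reaction as drawn is `Cl[C:8]1=[CH:6]C[CH:7]=[CH:1]1.C/[N:9]=[CH:2]/c1cccnc1>>C[N:9]1[C@H:6]2C[C@H:7]([CH:1]=[C:8]2Cl)[C@H:2]1c1cccnc1`. The step drawn here, read from left to right, is a hetero-Diels-Alder reaction of a diene with a heterodienophile.

The diene `Cl[C:8]1=[CH:6]C[CH:7]=[CH:1]1` is a five-membered carbon ring. C6 and C8 share one double bond, C7 and C1 share the other, C8 carries the chlorine, and a methylene carbon links C6 to C7. The heterodienophile `C/[N:9]=[CH:2]/c1cccnc1` has its carbon-nitrogen double bond between C2 and N9; N9 carries a methyl group and C2 a pyridine ring. Reading across to the product `C[N:9]1[C@H:2](c2cccnc2)[C@H:7]2[CH:1]=[C:8](Cl)[C@@H:6]1C2`, C7-C2 forms and C6-N9 forms. C1-C8 rises to a double bond, which keeps the chlorine on one of its carbons. C7-C1 drops to a single bond, C8-C6 drops to a single bond, and C2-N9 drops to a single bond. C6 and C7 become the two bridgeheads of a bicyclic product, joined by three bridges: the methylene carbon, the pair C1 and C8, and the pair N9 and C2. The transition state is exo.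

The saddle point and the minima on both sides were optimised at B3LYP-D3(BJ)/def2-SVP; every other level below is a single point on those geometries. How high is the barrier of this one saddle point, and how far does that number differ from one level to the next? What follows is electronic energy at B3LYP-D3(BJ)/def2-SVP in the gas phase, with each barrier counted from the separated molecules, wherever nothing else is named.

The first single point keeps the basis set of the optimisation. From B3LYP-D3(BJ)/def2-SVP to B3LYP/def2-SVP//B3LYP-D3(BJ)/def2-SVP the barrier, counted from the separated molecules, rises by 12.1 kcal/mol; both barriers are in electronic energy in the gas phase. The second single point keeps the functional and the dispersion term of the optimisation and takes another basis set. From B3LYP-D3(BJ)/def2-SVP to B3LYP-D3(BJ)/6-31G(d)//B3LYP-D3(BJ)/def2-SVP the barrier, counted from the separated molecules, moves by 0.2 kcal/mol: the two values count as about the same; both barriers are in electronic energy in the gas phase. The third takes another functional and another basis set. From B3LYP-D3(BJ)/def2-SVP to PBE0-D3(BJ)/def2-TZVP//B3LYP-D3(BJ)/def2-SVP the barrier, counted from the separated molecules, rises by 1.2 kcal/mol; both barriers are in electronic energy in the gas phase. The fourth takes yet another functional on the basis set of the third. From B3LYP-D3(BJ)/def2-SVP to ωB97M-V/def2-TZVP//B3LYP-D3(BJ)/def2-SVP the barrier, counted from the separated molecules, rises by 5.7 kcal/mol; both barriers are in electronic energy in the gas phase.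

Now the barriers themselves, in the same order of levels, with the geometry's own level in front. On the geometries optimised at B3LYP-D3(BJ)/def2-SVP, the saddle point's and those of the minima on both sides, the barrier in electronic energy above the separated molecules in the gas phase comes to 17.4 kcal/mol at B3LYP-D3(BJ)/def2-SVP, 29.5 kcal/mol at B3LYP/def2-SVP, 17.6 kcal/mol at B3LYP-D3(BJ)/6-31G(d), 18.6 kcal/mol at PBE0-D3(BJ)/def2-TZVP and 23.1 kcal/mol at ωB97M-V/def2-TZVP.

What do the two sides of the reaction come to, the product set against the two reactants? The calculation arrives at a reaction energy that comes to -16.2 kcal/mol in electronic energy between the separate, relaxed molecules of the two sides at B3LYP-D3(BJ)/def2-SVP in the gas phase. The first single point yields a reaction energy that comes to -5.2 kcal/mol in electronic energy between the separate, relaxed molecules of the two sides at B3LYP/def2-SVP//B3LYP-D3(BJ)/def2-SVP in the gas phase. Next in the same order stands a reaction energy that comes to -15.4 kcal/mol in electronic energy between the separate, relaxed molecules of the two sides at B3LYP-D3(BJ)/6-31G(d)//B3LYP-D3(BJ)/def2-SVP in the gas phase. The third single point yields a reaction energy that comes to -19.4 kcal/mol in electronic energy between the separate, relaxed molecules of the two sides at PBE0-D3(BJ)/def2-TZVP//B3LYP-D3(BJ)/def2-SVP in the gas phase. The fourth closes the series with a reaction energy that comes to -17.9 kcal/mol in electronic energy between the separate, relaxed molecules of the two sides at ωB97M-V/def2-TZVP//B3LYP-D3(BJ)/def2-SVP in the gas phase.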